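I begin with what is drawn. One reactant is `C[CH:1]=[O:3]`. Its C1 carries a methyl group and a hydrogen and is doubly bonded to O3. The other reactant is `N/[CH:9]=[CH:5]/O`. Its C9 carries an amino group, its C5 carries a hydroxyl group, and a double bond joins these two carbons. Four reacting atoms, then, with three groups hanging on them.

Now the product side. Channel 1 gives `C[C@H:1]1[O:3][C@@H:5](O)[C@@H:9]1N`. Channel 2 gives `C[CH:1]1[O:3][CH:5](O)[CH:9]1N`. I compare each with the reactants. C1-C9 forms. O3-C5 forms. C5-C9 drops to a single bond, and C1-O3 drops to a single bond. A ring of four atoms closes, and the reacting atoms form a ring of four atoms at each transition state too. The bond changes are identical in both channels. What separates them on the drawing is only the stereo marking: channel 1 is written with three defined centres, at C1, C5 and C9, and channel 2 is written with none defined, so the drawing does not tell whether the products differ. The reaction gives both enantiomers, and the hand drawn cannot explain any gap between the channels' numbers.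

What would one make of this fork from the structures alone? The forecaster reasoned that the electronic driving forces should be identical in both channels. It reasoned that only the arrangement of the methyl, amino and hydroxyl groups around the ring could differ. The forecaster assumed that the undefined product of channel 2 would stand for the arrangement in which these groups avoid one another best. The forecaster mistakenly thought that the defined isomer of channel 1 would put at least one neighbouring pair of groups on the same side of the ring; as drawn, the amino group is trans to both the methyl and the hydroxyl group. The forecaster expected that channel 2 would have the lower barrier, and that the margin would be small.

I go to the saddle points. A word on terms: by bond order is meant the Wiberg bond order in the IAO basis, by charge the IAO charge, at B3LYP-D3(BJ)/def2-SVP on the data set's geometries. On the two new bonds in channel 1: at the transition state of channel 1, O3-C5 is less advanced than C1-C9. In channel 2 I ask the same thing: at the transition state of channel 2, O3-C5 is less advanced than C1-C9. On position: the transition state is central in both channels. Side by side, the two channels are about the same in the mean share of their change in bond order that the two forming bonds have made, the charge on C9, the charge on O3, the charge on C1 and the synchronicity, all at the transition state. One atom remains, the carbon with the hydroxyl group. The calculation gives C5 with a charge of 0.27 e at the transition state of channel 1, and C5 with a charge of 0.29 e at the transition state of channel 2.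

Now I need energies. The convention: what follows is electronic energy at B3LYP-D3/TZVP in the gas phase wherever nothing else is named, with each barrier counted from the separate reactants, each as the data set optimised it on its own. The energies are the RGD1 data set's own, at B3LYP-D3/TZVP; the set assigned each saddle point to its reaction with a trained classifier and reports no path followed from any of them at a DFT level; bond orders and charges are ours, at B3LYP-D3(BJ)/def2-SVP on the data set's geometries.

I check the two sides before the barriers: the reaction energy in electronic energy at B3LYP-D3/TZVP in the gas phase (between the molecules of the two sides, each as the data set optimised it on its own) on channel 1, -9.2 kcal/mol, and that on channel 2, -9.2 kcal/mol, are about the same.

On which barrier lies where: the blind forecast that channel 2 would have the lower barrier holds: the barrier in electronic energy at B3LYP-D3/TZVP in the gas phase (above the separate reactants, each as the data set optimised it on its own) on channel 2, 42.0 kcal/mol, is lower than that on channel 1, 43.9 kcal/mol. That ranks the saddle points computed, and does not show that one product is favoured over another. The calculation puts the difference plainly: the barrier in electronic energy at B3LYP-D3/TZVP in the gas phase (above the separate reactants, each as the data set optimised it on its own) of channel 2 lies 1.9 kcal/mol below that of channel 1. On the size of that gap: the blind forecast of 1.5 kcal/mol for the gap by which channel 2 would lie below the other, both barriers taken in electronic energy at B3LYP-D3/TZVP in the gas phase (above the separate reactants, each as the data set optimised it on its own), came out 0.4 kcal/mol too small, which counts as a hit.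

What can I say about the outcome? No winner is named among these channels: the data set holds further channels from this reactant that are not told here.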